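Bonds to make and break, read off the reaction as drawn: `Fc1cc(F)cc([C:8]#[N+:9][N-:3][CH:7]=[CH2:2])c1>>Fc1cc(F)cc([C:8]2=[N:9][N:3]=[CH:7][CH2:2]2)c1`. As drawn, from left to right, this step is a 1,5-electrocyclisation of an N-vinyl nitrile imine. One bond has to be made: C8-C2. Every other change is a change of order along the chain, with no bond drawn as broken outright.

Reactant: the chain connects C8, N9, N3, C7 and C2 in that order. C8 is the nitrile imine carbon. It carries the aryl group and no hydrogen. That aryl group is a phenyl ring with a fluorine on each of the two positions meta to C8, and none of its atoms is labelled. C8-N9 is drawn as a triple bond. N9 holds the formal plus charge and N3 the formal minus charge, and neither nitrogen carries a hydrogen. N3 is joined by a single bond to C7. C7 bears one hydrogen and is double-bonded to C2, the methylene end of the chain with two hydrogens. The two ends of the chain are therefore C8 and C2, and joining them closes a ring.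

The changes: C8-C2 forms between the two end carbons. C7-C2 drops to a single bond. N3-C7 rises to a double bond. C8-N9 goes from triple as drawn to double. N3-N9 is drawn single on both sides, so I give it no word of change here.

New in the product: a neutral five-membered ring of C8, N9, N3, C7 and C2, with both formal charges gone, C8 bearing the aryl group and C2 now a ring methylene. Gas phase, electronic energies, barriers from the reactant at its lowest located minimum; the geometries come from B3LYP-D3(BJ)/def2-SVP. The barrier of this step: 17.9 kcal/mol at B3LYP-D3(BJ)/def2-SVP; 16.6 kcal/mol at B3LYP-D3(BJ)/def2-TZVP; the move, -1.3 kcal/mol. Among the 100 steps of its class computed alike the median move is -1.2 kcal/mol; between -1.5 kcal/mol and -0.8 kcal/mol lie eight of ten: this step lies inside that span. The barrier at B3LYP-D3(BJ)/def2-SVP with the class's median added came within 0.4 kcal/mol of the barrier at B3LYP-D3(BJ)/def2-TZVP in eight of ten or more of these steps: allow for as much on a next step of the class. For this step the sum is 16.7 kcal/mol and the barrier at B3LYP-D3(BJ)/def2-TZVP 16.6 kcal/mol: 0.1 kcal/mol apart, within the allowance; taken as it is, the barrier at B3LYP-D3(BJ)/def2-SVP misses that at B3LYP-D3(BJ)/def2-TZVP by 1.3 kcal/mol; this step is itself among the 100 steps counted.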